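`c1nc[c:8]([N:4]=[N+:6]=[N-:1])[n:5]c1C1CC1`

The molecule is built on a six-membered ring that holds two nitrogen atoms. An azide chain is attached to the ring at C8 through N4, and it runs on through N6 to the terminal N1. Next to C8 stands the ring nitrogen N5, and the other neighbour of N5, a ring carbon, carries the cyclopropyl group.

Now the step as drawn: `c1nc[c:8]([N:4]=[N+:6]=[N-:1])[n:5]c1C1CC1>>c1nc[c:8]2[n:4][n:6][n:1][n:5]2c1C1CC1`. The step drawn here, read from left to right, is an azide-tetrazole ring closure. The chain end N1 meets the ring nitrogen N5, and N5-N1 forms. The product carries a five-membered ring fused to the original six-membered ring, and the cyclopropyl group stays where it was.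

Which questions does this step leave open? How high is the saddle point on the way to the new ring? From which starting point is that height counted? Does the number move when the level of theory or the surrounding medium changes?

The height comes first. The level is ωB97M-V/def2-TZVP//B3LYP-D3(BJ)/def2-SVP in the gas phase, the energies are given in electronic energy and a barrier is counted from the reactant at its lowest located minimum, unless something else is named. For the closure of the new ring, the calculation finds a barrier that comes to 20.7 kcal/mol above the reactant at its lowest located minimum, in electronic energy at ωB97M-V/def2-TZVP//B3LYP-D3(BJ)/def2-SVP in the gas phase.

Is that count tied to its zero? This step starts from one molecule, and the path has a minimum of its own at the reactant end. That starting point gives a barrier that comes to 20.7 kcal/mol above the minimum at the reactant end of the path, in electronic energy at ωB97M-V/def2-TZVP//B3LYP-D3(BJ)/def2-SVP in the gas phase.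

Next comes the level of theory. What does each level make of the same structures? The barrier in electronic energy above the reactant at its lowest located minimum in the gas phase, always with the saddle point and the minima on both sides as optimised at B3LYP-D3(BJ)/def2-SVP, comes to 21.2 kcal/mol at B3LYP-D3(BJ)/def2-SVP, 20.8 kcal/mol at B3LYP-D3(BJ)/def2-TZVP, 21.2 kcal/mol at M06-2X/6-31G(d), 22.3 kcal/mol at ωB97X-D/def2-TZVP and 20.7 kcal/mol at ωB97M-V/def2-TZVP.

How does each one stand against the level of the geometry? Beginning with the same functional, in electronic energy in the gas phase, the change from B3LYP-D3(BJ)/def2-SVP to B3LYP-D3(BJ)/def2-TZVP//B3LYP-D3(BJ)/def2-SVP moves the barrier, counted from the reactant at its lowest located minimum, by 0.4 kcal/mol: the two values count as about the same. A second functional comes next, and in electronic energy in the gas phase, the change from B3LYP-D3(BJ)/def2-SVP to M06-2X/6-31G(d)//B3LYP-D3(BJ)/def2-SVP moves the barrier, counted from the reactant at its lowest located minimum, by 0.0 kcal/mol: the two values count as about the same. For the third comparison, in electronic energy in the gas phase, the change from B3LYP-D3(BJ)/def2-SVP to ωB97X-D/def2-TZVP//B3LYP-D3(BJ)/def2-SVP raises the barrier, counted from the reactant at its lowest located minimum, by 1.1 kcal/mol.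

The medium comes last. What does a continuum around the molecule do to the barrier? There are two solvents here, each in two models. For the first solvent, going from the gas phase to a conductor-like polarizable continuum model of toluene at B3LYP-D3(BJ)/def2-SVP, in electronic energy, moves the barrier, counted from the reactant at its lowest located minimum, by 0.6 kcal/mol: the two values count as about the same. Going from the gas phase to the SMD (solvation model based on density) continuum model of toluene at B3LYP-D3(BJ)/def2-SVP, in electronic energy, lowers the barrier, counted from the reactant at its lowest located minimum, by 1.3 kcal/mol. The other solvent takes the same two models. Going from the gas phase to a conductor-like polarizable continuum model of acetonitrile at B3LYP-D3(BJ)/def2-SVP, in electronic energy, lowers the barrier, counted from the reactant at its lowest located minimum, by 1.2 kcal/mol. Going from the gas phase to the SMD (solvation model based on density) continuum model of acetonitrile at B3LYP-D3(BJ)/def2-SVP, in electronic energy, lowers the barrier, counted from the reactant at its lowest located minimum, by 2.1 kcal/mol.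

Where does the step lead? The closure has a 3.4 kcal/mol reaction energy between the minima at the two ends of the path, in electronic energy at B3LYP-D3(BJ)/def2-SVP in the gas phase. The closure has a -1.8 kcal/mol reaction energy between the minima at the two ends of the path, in electronic energy at ωB97M-V/def2-TZVP//B3LYP-D3(BJ)/def2-SVP in the gas phase.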